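Note to self: how far can the median of a class stand in for one of its members? I want to walk through one case slowly, structures first, so that I can redo this later without looking anything up.

The case is `C[CH2:1][N:9]1C[CH2:5]1>>C[CH-:1][N+:9]1=[CH:5]C1.[H][H]`. The reactant `C[CH2:1][N:9]1C[CH2:5]1` is a three-membered ring of one nitrogen and two carbons, with an ethyl group on the nitrogen. C1 is the ethyl carbon bonded to N9 and it carries H1. C5 is a ring carbon, also bonded to N9, and it carries H5. So the two hydrogens sit on the two carbons that flank the nitrogen. In the products, `C[CH-:1][N+:9]1=[CH:5]C1` and `[H][H]`, both hydrogens are gone from the carbon frame. C1-H1 breaks, C5-H5 breaks, H1-H5 forms, and C5-N9 goes from a single to a double bond. What stays behind is drawn with a negative formal charge on C1 and a positive one on N9, and the ring is kept.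

By what is this reaction sorted into a class, and over how many reactions is the class counted?

The members of the class share this much: H1-H5 forms, C1-H1 and C5-H5 break, and C1-N9 changes its computed bond order (though in my case it is drawn single on both sides), from one reactant molecule, in the data set of Grambow, Pattanaik and Green, computed anew at B3LYP-D3(BJ)/def2-SVP. Nothing else is shared by rule. The numbers of the class are counted over 35 of the reactions of this class from the data set of Grambow, Pattanaik and Green that we have computed anew, each with a path of our own that joins its two ends.

Lengths come before energies. How stretched are the two carbon-hydrogen bonds at the saddle points of the class, and how close have the two hydrogens come? Across the class the calculations show a median C1-H1 length of 1.89 Å at the transition states of the class. The upper ends of the other two spreads are a 90th-percentile H1-H5 length of 0.93 Å and a 90th-percentile C5-H5 length of 1.84 Å.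

Now the card's estimates for my case, bond by bond. For the new bond, the class card's estimate of 0.90 Å for H1-H5 at the transition state, made without this reaction, came out exactly right. For the ethyl side, the class card's estimate of 1.88 Å for C1-H1 at the transition state, made without this reaction, came out 0.13 Å too short. For the ring side, the class card's estimate of 1.72 Å for C5-H5 at the transition state, made without this reaction, came out 0.05 Å too long.

This reaction's own optimised saddle point has lengths of 0.90 Å for H1-H5 and 2.01 Å for C1-H1 and 1.67 Å for C5-H5 at the transition state. Set side by side, C1-H1 at the transition state, 2.01 Å, is longer than C5-H5, 1.67 Å. Before a word on progress, a convention: bond orders are Wiberg bond orders in the IAO basis, at B3LYP-D3(BJ)/def2-SVP. On that measure, at the transition state, C5-H5 and H1-H5 are about equally far along. As for where on the path this geometry lies, the saddle point is late.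

Now the energies, and another convention to write down once: barriers are counted from the minimum at the reactant end of the path; unless something else is named they are given in electronic energy, in the gas phase, at ωB97M-V/def2-TZVP//B3LYP-D3(BJ)/def2-SVP.

What does the class offer as an anchor? The calculations yield a median barrier of the class of 89.1 kcal/mol in electronic energy above the minimum at the reactant end of the path. Toward the bottom of the spread stands a 10th-percentile barrier of the class of 78.1 kcal/mol. The products of the class are placed by a median reaction energy of the class of 76.6 kcal/mol in electronic energy.

How good is the step from the class to my case? Here the class card's estimate of 89.0 kcal/mol for the barrier in electronic energy above the minimum at the reactant end of the path at ωB97M-V/def2-TZVP//B3LYP-D3(BJ)/def2-SVP in the gas phase, made without this reaction, came out 0.2 kcal/mol too low. The yardstick to keep beside that miss is a mean absolute error of 5.1 kcal/mol for the card's own estimate of the barrier in electronic energy (the median of the other members), each member left out in turn.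

Finally, the numbers for the case itself. From one end of the path to the other, the computed profile shows a reaction energy of 77.9 kcal/mol in electronic energy between the minima at the two ends of the path at ωB97M-V/def2-TZVP//B3LYP-D3(BJ)/def2-SVP in the gas phase. For the climb to the saddle point, the calculation finds a barrier of 89.2 kcal/mol in electronic energy above the minimum at the reactant end of the path at ωB97M-V/def2-TZVP//B3LYP-D3(BJ)/def2-SVP in the gas phase.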